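The first structure, `[H]/N=C(\C)CN=C(C)C`, is an acyclic molecule with two carbon-nitrogen double bonds; written with labels it is `[H]/[N:1]=[C:4](\C)[CH2:10][N:5]=[C:2](C)[CH3:8]`. N1 bears one hydrogen and is doubly bonded to C4. C4 bears a methyl group and the methylene carbon C10. C10 is singly bonded to N5, and N5 is doubly bonded to C2. C2 bears two methyl groups. One of them is C8, and one of the hydrogens on C8 is named H8. Counted along the skeleton, H8, C8, C2, N5, C10 and C4 stand in one unbroken line of six atoms, with H8 at one terminus and C4 at the other.

Which of several like atoms carries a label into the next step is our convention, no finding; otherwise an atom keeps its label throughout. From the first structure to the last, by the labels: C4-H8 and C8-N1 are there at the end and were not at the start; C8-H8 was there at the start and is not at the end; C10-C4 breaks and forms again on the way.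

Which bonds change in each of the two steps, what molecules does each step give, how far has each bond come at its saddle point, and how high does each saddle point lie?

In step 1 C4-H8 forms and C8-H8 and C10-C4 break. Where C10-C4 breaks, the skeleton divides, and the product side holds two molecules. The one that holds C8, C2, N5 and C10 is `C=NC(=C)C`, with labels `C[C:2]([N:5]=[CH2:10])=[CH2:8]`; the one that holds C4, N1 and H8 is `[H]/N=C\C`, with labels `[H]/[N:1]=[CH:4]\C`. Between reactant and product C8-C2 rises to a double bond, C2-N5 drops to a single bond and C10-N5 rises to a double bond. C8 and C10 are both terminal methylene groups in this product, and C2 retains one methyl group. In the second product C4 bears the former H8, a methyl group and its double bond to N1, and N1 bears its hydrogen. At the saddle point the reacting atoms H8, C8, C2, N5, C10 and C4 form a ring of six atoms. How long are the three bonds that form or break? The optimised structure has 1.27 Å for C4-H8 and 1.51 Å for C8-H8 and 2.05 Å for C10-C4 at the saddle point of step 1. By bond order is meant the Wiberg bond order in the IAO basis, by charge the IAO charge, at B3LYP-D3(BJ)/def2-SVP on the data set's geometries. For these three bonds the calculation finds a C4-H8 bond order of 0.56 at the saddle point of step 1, a C8-H8 bond order of 0.34 and a C10-C4 bond order of 0.43. The three skeleton bonds that are drawn differently on the two sides show a C8-C2 bond order of 1.38, a C2-N5 bond order of 1.44 and a C10-N5 bond order of 1.41.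

At B3LYP-D3/TZVP in the gas phase, all energies are electronic energies, without zero-point or thermal corrections; a barrier counts from the side before its step, each molecule optimised on its own. Bond orders and charges are ours, at B3LYP-D3(BJ)/def2-SVP on the RGD1 data set's geometries; the energies, at B3LYP-D3/TZVP, are the set's own; it tied each saddle point to its reaction by a trained classifier and reports no path followed from any of them at a DFT level. How high is this saddle point? The computed result is a barrier of 65.8 kcal/mol for step 1. The two products come with a reaction energy of 28.2 kcal/mol for step 1. The way back from them has a reverse barrier of 37.6 kcal/mol for step 1.

The second step has these two molecules as its reactants. In step 2 C10-C4 and C8-N1 form. Two new bonds between two molecules give one molecule and close a ring. The product is `CC1=NCC(C)NC1`, with labels `C[C:2]1=[N:5][CH2:10][CH:4](C)[NH:1][CH2:8]1`. Its ring has six members, two of them nitrogen, and it holds one double bond. In it C10 is bonded to C4 and C8 is bonded to N1. C4 bears the former H8 and a methyl group, N1 bears its hydrogen, and C8 and C10 are ring methylene groups. Between reactants and product C4-N1 drops to a single bond, C2-C8 drops to a single bond, C2-N5 rises to a double bond and C10-N5 drops to a single bond. At the saddle point the reacting atoms C10, C4, N1, C8, C2 and N5 form a ring of six atoms. Which of the two new bonds has come further there? The computed lengths are 2.34 Å for C10-C4 and 1.98 Å for C8-N1 at the saddle point of step 2. The new bonds show a C10-C4 bond order of 0.30 and a C8-N1 bond order of 0.47. The bond between the two reacting atoms of `[H]/[N:1]=[CH:4]\C` has a C4-N1 bond order of 1.57. The three skeleton bonds of `[CH2:10]=[N:5][C:2](=[CH2:8])C` have a C2-C8 bond order of 1.38, a C2-N5 bond order of 1.35 and a C10-N5 bond order of 1.57. For the ring closure the energies give a barrier of 21.5 kcal/mol for step 2. The ring comes with a reaction energy of -31.2 kcal/mol for step 2. Opening it to the two molecules has a reverse barrier of 52.7 kcal/mol for step 2.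

We have joined these steps, which the data set holds as separate entries: one entry's product side is the next entry's reactant side, and its energies in the two entries agree within 0.05 kcal/mol. The numbers do not say that a molecule would take this road. How is the height of the second saddle point made up? The products of step 1 lie 28.2 kcal/mol above the starting molecule; step 2's barrier is 21.5 kcal/mol; so its saddle point lies 49.7 kcal/mol above the starting molecule. Which point of this road lies highest? The highest point of this chain is the saddle point of step 1, 65.8 kcal/mol above the starting molecule. Where does the last structure stand? This chain ends 3.0 kcal/mol below the starting molecule. Which of the two barriers is the larger one? Step 1 has the largest barrier, 65.8 kcal/mol, which is also the largest rise to any later saddle point: judged by electronic energy, it is the slowest step of this chain.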